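Which bonds change in the step `C[C:4](=O)[C@:6]1(C)[CH:9]=[CH:3][C:2](c2ccc(F)cc2)=[CH:8]1>>C[C:4](=O)[C@H:9]1[C:6](C)=[CH:8][C:2](c2ccc(F)cc2)=[CH:3]1`, what barrier does it have, and what allowance does a next step of its class need? The bond C4-C9 has to be made and the bond C4-C6 has to be broken. As drawn, from left to right, this step is a [1,5]-sigmatropic shift of an acyl group around a cyclopentadiene ring. The reactant is a five-membered carbon ring whose atoms run C6, C9, C3, C2, C8 and back to C6. C6 is the one ring carbon with four single bonds: it bears a methyl group and an acetyl group, and it is drawn as a stereocentre. The acetyl group is joined to C6 through its carbonyl carbon, C4, which also carries a methyl group and the carbonyl oxygen. The ring holds two double bonds, C9-C3 and C2-C8, linked by the single bond C3-C2. C9, C3 and C8 each carry one hydrogen and no other group, and C2 carries a para-fluorophenyl group. C9 is a direct ring neighbour of C6, so the acetyl group passes between two adjacent ring atoms and keeps its own bonds to its methyl group and its oxygen. In the same step C6-C8 rises to a double bond and C3-C2 rises to a double bond, while C9-C3 drops to a single bond and C2-C8 drops to a single bond. The product is a cyclopentadiene ring in which C9 is now the carbon with four single bonds, bearing the acetyl group and one hydrogen and drawn as the stereocentre, and C6 bears the methyl group alone outside the ring. Counted from the reactant at its lowest located minimum: electronic energies, gas phase, geometries from B3LYP-D3(BJ)/def2-SVP throughout. At B3LYP-D3(BJ)/def2-SVP this step's barrier is 18.9 kcal/mol, at ωB97M-V/def2-TZVP 21.7 kcal/mol: a move by +2.8 kcal/mol. For that change the class's median is +2.2 kcal/mol over 136 steps computed alike; eight of ten lie between 0.0 kcal/mol and +3.3 kcal/mol; this step lies inside that span. In eight of ten or more of these steps the class's median, added to the barrier at B3LYP-D3(BJ)/def2-SVP, gave the barrier at ωB97M-V/def2-TZVP to within 2.2 kcal/mol: on a next step of the class computed alike allow for that much. This step's own sum, 21.1 kcal/mol, misses its barrier at ωB97M-V/def2-TZVP by 0.6 kcal/mol: within the allowance; with nothing added the two barriers lie 2.8 kcal/mol apart; this step is one of the 136 steps counted.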